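In the alkyne `CC(=O)C(C)(C)[C:2]#[CH:7]`, the two reacting carbons carry different things: C7 is the terminal carbon and bears one hydrogen, and C2 is bonded to a carbon that holds two methyl groups and an acetyl group. The carbonyl carbon of that ketone is one atom removed from C2 and is bonded to neither alkyne carbon. The other reactant, `[F:9][C:8][F:5]`, is a carbon, C8, with two fluorine atoms on it, F9 and F5, and with no hydrogen. The reaction as drawn is `[F:9][C:8][F:5].CC(=O)C(C)(C)[C:2]#[CH:7]>>CC(=O)C(C)(C)[C:2]1=[CH:7][C@@:8]1([F:9])[F:5]`. The step drawn here, read from left to right, is an addition of a singlet carbene to an alkyne (a cyclopropene forms). The product, `CC(=O)C(C)(C)[C:2]1=[CH:7][C:8]1([F:9])[F:5]`, holds a three-membered ring of C2, C7 and C8. Two bonds are new on the product side, C8-C7 and C8-C2, and each joins the carbene carbon to one alkyne carbon. No bond is gone from the drawing. C7-C2, drawn as a triple bond in the alkyne, is drawn as a double bond in the ring. C8 has two neighbours in the carbene as drawn and four in the product: F9, F5, C7 and C2. All energies are electronic energies in the gas phase; both levels are run on one set of geometries, from B3LYP-D3(BJ)/def2-SVP; by reaction energy is meant the difference between the separate, relaxed molecules of the two sides. The reaction energy of this step is -54.3 kcal/mol at M06-2X/def2-TZVP, -50.9 kcal/mol at ωB97M-V/def2-TZVP: a shift of +3.4 kcal/mol. For this class (239 counted steps), the same change of level shifts the reaction energy by +2.7 kcal/mol in the median, by +1.9 kcal/mol to +3.4 kcal/mol in eight of ten; this step, one of those counted, lies at the upper end of that span. For a further step in this class, the estimate of the reaction energy at ωB97M-V/def2-TZVP is the value at M06-2X/def2-TZVP plus 2.7 kcal/mol, with a margin of 0.8 kcal/mol (how far the span above reaches from its median); what the margin covers is the shift's spread among the counted steps, not the error of either level. Worked on this step, -54.3 kcal/mol plus 2.7 kcal/mol makes -51.6 kcal/mol; the calculation at ωB97M-V/def2-TZVP has -50.9 kcal/mol, 0.7 kcal/mol away, inside the margin.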